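Notes on this step, for later. What the forecaster could see: the drawn structures, the list of bonds that change, the level and the medium. What it could not see: any number from the calculation.

The step as drawn: `CC(=O)OCc1cc[c:7](-[c:3]2[n:5][o:2][c:9](=O)[o:6]2)o1>>CC(=O)OCc1cc[c:7]([N:5]=[C:3]=[O:6])o1.O=[C:9]=[O:2]`

As drawn, from left to right, this step is a loss of carbon dioxide from a dioxazolone to an isocyanate (the Lossen type).

Reading the drawing: the ring is five-membered, made of C3, N5, O2, C9 and O6, and C9 carries a carbonyl oxygen. C3 holds the furan ring through C7. The ester group hangs on a methylene at the other carbon next to the furan oxygen. One bond forms, C7-N5, and three break: C7-C3, N5-O2 and C9-O6. C3-O6 rises to a double bond in the isocyanate, with N5 now joined to C7. O2-C9 rises to a double bond in the carbon dioxide that leaves.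

The forecaster pictured one concerted event in which C7 slides from C3 to N5. It argued that an electron-rich furan carbon should be a good migrating group. It expected the stable departing fragment to pull the step strongly downhill and to lower the barrier. The forecaster reasoned that stretching a nitrogen-oxygen bond and a carbon-oxygen bond in one step should still cost energy. From these points the forecaster guessed a value for the free-energy barrier.

For the geometry, the forecaster expected the weak N5-O2 bond to be well on in breaking at the transition state. It expected C7-N5 to be only partly formed, with C7 still attached to C3. The forecaster guessed a length for each of those two bonds. The forecaster judged that the bond changes would stand near the middle of their course. It also assumed that the strongly exergonic fragmentation would not push the saddle point toward the products. The forecaster concluded that the transition state would be central.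

Now the calculation. It locates a saddle point with a single imaginary frequency of 449i cm-1, and the path runs in one stage.

Energies next. Here the level is ωB97M-V/def2-TZVP//B3LYP-D3(BJ)/def2-SVP in the gas phase, energies are told in free energy (low modes after Grimme, 1 atm) and a barrier is measured from the minimum at the reactant end of the path, save where something else is named. Between the two ends, the step comes out with a -48.2 kcal/mol reaction energy at ωB97M-V/def2-TZVP//B3LYP-D3(BJ)/def2-SVP in the gas phase, in free energy (low modes after Grimme, 1 atm), between the minima at the two ends of the path.

Does a continuum medium move the climb? At B3LYP-D3(BJ)/def2-SVP, in electronic energy, the SMD (solvation model based on density) continuum model of acetonitrile in place of the gas phase moves the barrier, counted from the reactant at its lowest located minimum, by 0.6 kcal/mol: the two values count as about the same. At B3LYP-D3(BJ)/def2-SVP, in electronic energy, the SMD (solvation model based on density) continuum model of toluene in place of the gas phase moves the barrier, counted from the reactant at its lowest located minimum, by 0.4 kcal/mol: the two values count as about the same.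

Then the height itself. Keeping the structures of the saddle point and of the minima on both sides as B3LYP-D3(BJ)/def2-SVP gave them, the barrier in free energy (low modes after Grimme, 1 atm) above the minimum at the reactant end of the path in the gas phase is 35.9 kcal/mol at B3LYP-D3(BJ)/def2-SVP, 40.3 kcal/mol at PBE0-D3(BJ)/def2-TZVP, 37.4 kcal/mol at ωB97X-D/6-311+G(d,p), 40.1 kcal/mol at ωB97X-D/def2-TZVP and 39.2 kcal/mol at ωB97M-V/def2-TZVP. The blind forecast of 33.0 kcal/mol for the barrier in free energy (low modes after Grimme, 1 atm) above the minimum at the reactant end of the path at ωB97M-V/def2-TZVP//B3LYP-D3(BJ)/def2-SVP in the gas phase was 6.2 kcal/mol too low.

On to the structure of the saddle point, bond by bond. The charges are IAO charges and the bond orders are of Wiberg's kind, in the IAO basis, at B3LYP-D3(BJ)/def2-SVP. The nitrogen-oxygen bond runs from N5-O2 at 1.41 Å at the reactant end of the path to N5-O2 at 1.94 Å at the transition state. The forecast of 1.85 Å for N5-O2 was 0.09 Å too short, which counts as a hit.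

For the new bond, the optimised structures have C7-N5 at 1.36 Å at the product end of the path and C7-N5 at 2.09 Å at the transition state. The forecast of 2.05 Å for C7-N5 was 0.04 Å too short, which counts as a hit.

The ring carbon-oxygen bond runs from C9-O6 at 1.38 Å at the reactant end of the path to C9-O6 at 2.01 Å at the transition state. The bond to the furan runs from C7-C3 at 1.44 Å at the reactant end of the path to C7-C3 at 1.49 Å at the transition state.

What do the two ring oxygens carry? The calculation has O2 with a charge of -0.21 e at the reactant end of the path and O2 with a charge of -0.32 e at the transition state. For the other oxygen it has O6 with a charge of -0.29 e at the reactant end of the path and O6 with a charge of -0.45 e at the transition state.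

Next, the motion across the saddle point. Of the stretching of the four forming and breaking bonds in the imaginary mode, N5-O2 makes up 42%. Of the stretching of the four forming and breaking bonds in the imaginary mode, C9-O6 makes up 35%. Of the stretching of the four forming and breaking bonds in the imaginary mode, C7-N5 makes up 22%.

How far has each bond come? N5-O2 stands at 65% of its change in bond order at the transition state, and C9-O6 stands at 73% of its change in bond order. C7-N5 stands at 18% of its change in bond order, and C7-C3 stands at 18% of its change in bond order. The four forming and breaking bonds have made 43% of their change in bond order on average. The calculation assigns a synchronicity of 0.61 at the transition state. As to where the saddle point sits along the path, the blind forecast that the transition state would be central holds: this is a central transition state.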